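Start with what sits around the reacting atoms in `Oc1ccc([C@@H:3]([C:4]#[CH:5])[O:8][CH:2]=[CH2:9])cc1`. C3 carries three things: a ring bearing a hydroxyl group opposite the point of attachment, the terminal alkyne made of C4 and C5, and the ether oxygen O8. O8 is joined on its other side to an unsubstituted vinyl group, C2 and C9. Both ends that have to meet, C9 and C5, carry only hydrogen. To reach `Oc1ccc([CH:3]=[C:4]=[CH:5][CH2:9][CH:2]=[O:8])cc1`, C9-C5 forms and O8-C3 breaks. C2-C9 drops to a single bond and C2-O8 rises to a double bond, giving the aldehyde, while C4-C5 drops to a double bond and C3-C4 rises to a double bond, giving the allene next to the ring. The reacting atoms form a ring of six atoms at the transition state.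

The forecaster reasoned that the alkyne should have to bend toward the new bond, which would set the climb somewhat above that of an allyl analogue. It reasoned that positive charge would build on C3 as the oxygen leaves, and that the hydroxyl-bearing ring should steady that charge and take something off the barrier of an unsubstituted parent. For the reaction energy, the forecaster expected a release of energy from the new carbonyl group. It thought that the allene would give some of this back, and that conjugation of the ring with the allene should add a little to the product side.

Before any energy, the convention: energies are given in electronic energy at ωB97M-V/def2-TZVP//B3LYP-D3(BJ)/def2-SVP in the gas phase, unless something else is named, and a barrier is counted from the reactant at its lowest located minimum. For this rearrangement the calculation finds a barrier in electronic energy above the reactant at its lowest located minimum at ωB97M-V/def2-TZVP//B3LYP-D3(BJ)/def2-SVP in the gas phase that comes to 29.8 kcal/mol. Set against that, the blind forecast of 27.0 kcal/mol for the barrier in electronic energy above the reactant at its lowest located minimum at ωB97M-V/def2-TZVP//B3LYP-D3(BJ)/def2-SVP in the gas phase lies 2.8 kcal/mol under the calculated value. The product side comes out with a -25.0 kcal/mol reaction energy in electronic energy between the separate, relaxed molecules of the two sides at ωB97M-V/def2-TZVP//B3LYP-D3(BJ)/def2-SVP in the gas phase. The blind forecast of -13.0 kcal/mol for the reaction energy in electronic energy between the separate, relaxed molecules of the two sides at ωB97M-V/def2-TZVP//B3LYP-D3(BJ)/def2-SVP in the gas phase lies 12.0 kcal/mol over the calculated value.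

The same saddle point carries other numbers when the level is changed: keeping the structures of the saddle point and of the minima on both sides as B3LYP-D3(BJ)/def2-SVP gave them, the barrier in electronic energy above the reactant at its lowest located minimum in the gas phase is 23.2 kcal/mol at B3LYP-D3(BJ)/def2-SVP, 21.0 kcal/mol at B3LYP-D3(BJ)/6-31G(d), 30.9 kcal/mol at M06-2X/def2-TZVP, 28.8 kcal/mol at ωB97X-D/6-311+G(d,p) and 29.8 kcal/mol at ωB97M-V/def2-TZVP. Counted as shifts against the level of the geometry, going from B3LYP-D3(BJ)/def2-SVP to B3LYP-D3(BJ)/6-31G(d)//B3LYP-D3(BJ)/def2-SVP, in electronic energy in the gas phase, lowers the barrier, counted from the reactant at its lowest located minimum, by 2.2 kcal/mol. With the next functional, going from B3LYP-D3(BJ)/def2-SVP to M06-2X/def2-TZVP//B3LYP-D3(BJ)/def2-SVP, in electronic energy in the gas phase, raises the barrier, counted from the reactant at its lowest located minimum, by 7.7 kcal/mol. Finally, going from B3LYP-D3(BJ)/def2-SVP to ωB97X-D/6-311+G(d,p)//B3LYP-D3(BJ)/def2-SVP, in electronic energy in the gas phase, raises the barrier, counted from the reactant at its lowest located minimum, by 5.6 kcal/mol.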